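In the dipole `C[N+:1](=[CH2:7])[CH2-:9]`, N1 carries a methyl group and stands between two methylene ends, C7 and C9; in the alkene `COC[CH:3]=[CH2:5]`, C3 carries the methoxymethyl group and C5 is a bare methylene end. The hydrogen member runs as `C[N+:1](=[CH2:7])[CH2-:9].COC[CH:3]=[CH2:5]>>COC[C@H:3]1[CH2:9][N:1](C)[CH2:7][CH2:5]1`. Two bonds form, C7-C5 and C9-C3, and a five-membered ring closes. C7-N1 and C5-C3 each drop to a single bond.

The methyl member, `C/[N+:1]([CH2-:9])=[CH:7]/C.COC[CH:3]=[CH2:5]>>COC[C@@H:3]1[CH2:9][N:1](C)[C@@H:7](C)[CH2:5]1`, starts from the dipole `C/[N+:1]([CH2-:9])=[CH:7]/C`: one hydrogen on C7 is replaced by a methyl group, and the alkene stays as it is. The varied group sits directly on C7, an atom of the new bond C7-C5. The methoxymethyl group stands on C3, at the other new bond.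

From these structures the forecaster reasoned that the methyl group would stay remote from the methoxymethyl group. Its effects should then be secondary. The forecaster expected the methyl group to donate a little electron density into the dipole. That donation should stabilise the dipole and leave it less eager to give up its delocalisation. The forecaster also expected the new group to exact a price on the approach of C7 to C5. The forecaster judged both effects to point the same way. The forecaster concluded that the hydrogen member would have the lower barrier, and it also guessed the size of the gap.

The setting, unless another is named: electronic energy, ωB97M-V/def2-TZVP//B3LYP-D3(BJ)/def2-SVP, the gas phase, with a barrier measured from the separated molecules. On the order of the two members: the blind forecast that the hydrogen member would have the lower barrier holds: the barrier in electronic energy above the separated molecules at ωB97M-V/def2-TZVP//B3LYP-D3(BJ)/def2-SVP in the gas phase for the hydrogen member, -1.5 kcal/mol, is lower than that for the methyl member, 0.6 kcal/mol. The size of the gap comes next: the blind forecast of 1.5 kcal/mol for the gap by which the hydrogen member would lie below the other, both barriers taken in electronic energy above the separated molecules at ωB97M-V/def2-TZVP//B3LYP-D3(BJ)/def2-SVP in the gas phase, came out 0.6 kcal/mol too small, which counts as a hit. From one member to the other, the barrier in electronic energy above the separated molecules at ωB97M-V/def2-TZVP//B3LYP-D3(BJ)/def2-SVP in the gas phase of the methyl member lies 2.1 kcal/mol above that of the hydrogen member.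

Now the transition states. By bond order is meant the Wiberg bond order in the IAO basis, by charge the IAO charge, at B3LYP-D3(BJ)/def2-SVP. The bond to ask about next is C7-C5, at the carbon that carries the varied group. C7-C5 at the transition state of the hydrogen member, 2.49 Å, is longer than that bond at the transition state of the methyl member, 2.44 Å. The other forming bond comes next, and with it the remaining reacting atoms: the two members are about the same in the C9-C3 distance, the charge on C9, the charge on C5 and the charge on C3, all at the transition state. Each member can then be read on its own. C7-C5 at the transition state of the hydrogen member, 2.49 Å, and C9-C3, 2.51 Å, are about the same, and at the transition state of the hydrogen member, C7-C5 and C9-C3 are about equally far along. C9-C3 at the transition state of the methyl member, 2.51 Å, is longer than C7-C5, 2.44 Å; as for how far each bond has come, C7-C5 and C9-C3 are about equally far along at the transition state of the methyl member. On the position along the path, the transition state is early in both members.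

At C7 itself, the charge on C7 at the transition state of the methyl member, -0.12 e, is more positive than that at the transition state of the hydrogen member, -0.29 e.

Each member ends in a five-membered ring, `COC[C@@H]1CCN(C)C1` and `COC[C@H]1C[C@H](C)N(C)C1`. For the step as a whole, the reaction energy in electronic energy between the separate, relaxed molecules of the two sides at ωB97M-V/def2-TZVP//B3LYP-D3(BJ)/def2-SVP in the gas phase for the hydrogen member, -75.9 kcal/mol, is lower than that for the methyl member, -73.2 kcal/mol. The level used for the geometries has its own pair of barriers: the barrier in electronic energy above the separated molecules at B3LYP-D3(BJ)/def2-SVP in the gas phase for the hydrogen member, -6.0 kcal/mol, is lower than that for the methyl member, -2.5 kcal/mol.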